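`O=[c:9]1[o:7][n:6][c:1]([CH2:5]c2ccc(-c3cc(F)cc(F)c3)cc2)[o:4]1`

Look at the drawing, and you can read off at once what sits around the reacting atoms: the ring carbon C1 carries the methylene carbon C5, and C5 holds two hydrogens and a benzene ring with a difluorophenyl group at its para position: `O=[c:9]1[o:7][n:6][c:1]([CH2:5]c2ccc(-c3cc(F)cc(F)c3)cc2)[o:4]1>>O=[C:9]=[O:7].Fc1cc(F)cc(-c2ccc([CH2:5][N:6]=[C:1]=[O:4])cc2)c1`.

As drawn, from left to right, this step is a loss of carbon dioxide from a dioxazolone to an isocyanate (the Lossen type).

What do you have on the left? One molecule, the dioxazolone, built on a five-membered ring. Walk round that ring and you meet C1, O4, C9, O7 and N6, with N6 bonded back to C1. C9 also carries a carbonyl oxygen outside the ring, and that oxygen has no label. N6 has no hydrogen and no substituent, and C5 is the only group that C1 carries outside the ring.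

And on the right? Two molecules. One is carbon dioxide, made up of C9, O7 and the unlabelled oxygen. The other is the isocyanate, a chain running from C5 through N6 and C1 to O4, with the biaryl unit on C5.

Which bonds are gone? C5-C1 breaks, N6-O7 breaks, and C9-O4 breaks. Which bond is new? C5-N6 forms, as C5 passes from C1 to N6. Two of the remaining bonds change as well: O7-C9 rises to a double bond, and C1-O4 rises to a double bond. In the isocyanate, C1 has two neighbours, N6 and O4, and N6 has two, C5 and C1.

The comparison is of electronic energies in the gas phase; reaction energies are differences between the separate, relaxed molecules of the two sides; the geometries come from B3LYP-D3(BJ)/def2-SVP and stay the same at both levels.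

At B3LYP-D3(BJ)/def2-SVP this step's reaction energy is -38.6 kcal/mol; at B3LYP-D3(BJ)/def2-TZVP it is -42.6 kcal/mol, a shift of -4.0 kcal/mol.

Within the class, over 256 counted steps, the shift has its median at -3.9 kcal/mol; -4.5 kcal/mol to -3.5 kcal/mol holds eight of ten; among those counted, this step lies inside that span.

For a further step of this class, the estimate of the reaction energy at B3LYP-D3(BJ)/def2-TZVP is the value at B3LYP-D3(BJ)/def2-SVP less 3.9 kcal/mol; 0.6 kcal/mol is the margin, that span's farthest reach from its median; such a margin covers the move from one level to the other and says nothing of the error left at the second.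

For this step the rule yields -38.6 kcal/mol less 3.9 kcal/mol, that is -42.5 kcal/mol; the calculation at B3LYP-D3(BJ)/def2-TZVP has -42.6 kcal/mol, a gap of 0.1 kcal/mol, inside the margin.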